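What happens, bond by bond, when this sulfenic acid meets this alkyne?

Let us read it from the drawing, one structure at a time: `C[C:2]#[CH:6].Clc1cccc([S:7][OH:5])c1>>C[C:2](=[CH2:6])[S@:7](c1cccc(Cl)c1)=[O:5]`. On the alkyne, C2 carries the methyl group, and C6, at the other end of the triple bond, carries its own hydrogen. On the acid, S7 carries a benzene ring with a chlorine atom on it and also the oxygen O5, and O5 carries the hydrogen H5. On the right of the arrow, C2 is bonded to S7 and still holds its methyl group, C6 holds the former H5 beside its own hydrogen, C2 and C6 are joined by a double bond, and S7 is double-bonded to O5 while keeping its ring.

The step drawn here, read from left to right, is a syn addition of a sulfenic acid to an alkyne over five centres, giving the vinyl sulfoxide.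

Comparing the two sides tells us what has to change. Two bonds form, C6-H5 and C2-S7, and one breaks, O5-H5. So H5 has to travel from O5 over to C6, and S7 has to reach C2, the carbon with the methyl group. The atoms in play are C2, C6, H5, O5 and S7.

For the energies to come, unless the sentence names something else, read every energy as electronic energy at B3LYP-D3(BJ)/def2-SVP in the gas phase and every barrier as measured from the complex of the two partners. The bond orders are of Wiberg's kind, in the IAO basis.

Look at H5 with O5 and C6, and at S7 with C2: 2% of the way along the stretch of the path in which the bonds change, the electronic energy at B3LYP-D3(BJ)/def2-SVP in the gas phase lies 6.5 kcal/mol above the complex of the two partners; C6-H5 measures 1.83 Å (bond order 0.08), C2-S7 measures 2.80 Å (0.06), O5-H5 measures 0.99 Å (0.77).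

Where does the transition state lie? The transition state comes at 44% of the stretch of the path in which the bonds change.

How far have the three bonds come at the transition state? The three forming and breaking bonds have made 42% of their change in bond order at the transition state, on average: by that measure (under 40% early, over 60% late) it is central; where it lies on the way, in per cent of the stretch, is another measure.

The calculation puts the climb to the transition state at a 17.1 kcal/mol barrier above the complex of the two partners, in electronic energy at B3LYP-D3(BJ)/def2-SVP in the gas phase. Beside it stands a 21.1 kcal/mol barrier above the complex of the two partners, in electronic energy at ωB97M-V/def2-TZVP//B3LYP-D3(BJ)/def2-SVP in the gas phase.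

Do O5-H5 and C6-H5 change one after the other, or as a pair? Along the path O5-H5 and C6-H5 change together.

And how far along the stretch has C2-S7 made its change? C2-S7 has made half of its change by 50% of the stretch of the path in which the bonds change.

Now look at H5 and S7 once more: 73% of the way along the stretch of the path in which the bonds change, the electronic energy at B3LYP-D3(BJ)/def2-SVP in the gas phase lies 3.1 kcal/mol above the complex of the two partners; C6-H5 measures 1.12 Å (bond order 0.83), C2-S7 measures 2.25 Å (0.61), O5-H5 measures 1.75 Å (0.10).

At 73% of that stretch the path is not yet at its end: the energy there lies 17.1 kcal/mol above the minimum at the product end of the path. The step has a reaction energy that comes to -14.0 kcal/mol between the minima at the two ends of the path, in electronic energy at B3LYP-D3(BJ)/def2-SVP in the gas phase.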